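`Br[C:4]([CH:6]=[CH2:2])=[CH2:9].COC(=O)[C:7](F)=[CH2:5]`

Two bonds have to be made: C2-C7 forms between a methylene end of the diene and the fluorine-bearing carbon of the alkene, and C9-C5 forms between the diene's other methylene end and the methylene end of the alkene. The diene is `C=CC(=C)Br`, labelled `Br[C:4]([CH:6]=[CH2:2])=[CH2:9]`. Its four carbons run in the chain C2, C6, C4, C9, with one double bond between C2 and C6 and another between C4 and C9. C6 carries a single hydrogen, and C4 carries the bromine. The alkene is `C=C(F)C(=O)OC`, labelled `COC(=O)[C:7](F)=[CH2:5]`. Its double bond joins C5, which carries two hydrogens, to C7, which carries both the fluorine and the methyl ester group. Each of these substituents therefore stands directly on a carbon of the reacting system. In the same step, C6-C4 rises to a double bond, C2-C6 drops to a single bond, C4-C9 drops to a single bond, and C7-C5 drops to a single bond. The transition state has a ring of six reacting atoms, C2, C6, C4, C9, C5 and C7, and its shape is exo, with the ester carbonyl group s-cis to the reacting C7-C5 double bond. No atom is lost, and every atom of both molecules reappears in the product, `COC(=O)[C@@]1(F)CC=C(Br)CC1`, labelled `COC(=O)[C@@:7]1(F)[CH2:2][CH:6]=[C:4](Br)[CH2:9][CH2:5]1`. This product is a six-membered carbon ring with one double bond. Going round the ring from C7, the atoms are C2, a methylene; C6, with its one hydrogen; C4, with the bromine; and then the methylenes C9 and C5, which lead back to C7. The bromine thus stays on C4, now a carbon of the ring double bond. The fluorine and the ester group both stay on C7, a ring carbon with no hydrogen, drawn as a stereocentre. C7 and C4 stand opposite each other on the ring.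

This reaction's class has a card, which rests on 38 reactions of our own computing; each is, as drawn, a Diels-Alder reaction, and has a path that joins its two ends; all of them are computed here along the path that puts the dienophile's carbonyl, cyano or nitro group exo (away from the diene's inner carbons) and places the carbon that bears it 1,4 to the diene's substituted carbon on the new ring, and pair a 2-substituted open-chain diene with a 1,1-disubstituted alkene. Energies are electronic energies at ωB97M-V/def2-TZVP//B3LYP-D3(BJ)/def2-SVP in the gas phase; a barrier counts from the separated molecules. The card's barriers have a median of 16.8 kcal/mol; eight of ten lie between 14.9 kcal/mol and 18.5 kcal/mol. As an estimate for a member left out, the median of the others has a mean absolute error of 1.4 kcal/mol; for 82% of the members it lies within two kcal/mol. Made without this reaction, the estimate is 16.6 kcal/mol. The barrier from the calculation itself is 18.6 kcal/mol. Against the card's middle eight tenths this barrier lies at the span's upper edge. The estimate came out 2.0 kcal/mol too low, a miss larger than the card's mean error of 1.4 kcal/mol. At the saddle point, C2-C7 measures 2.51 Å to 2.79 Å in eight of ten of the card's reactions, 2.62 Å by the card's estimate and 2.48 Å in the calculation; C9-C5 measures 1.99 Å to 2.09 Å in eight of ten of the card's reactions, 2.03 Å by the card's estimate and 2.09 Å in the calculation. By how far its bonds have changed, this is an early transition state.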